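How do I read this step from its drawing alone, and what do I carry from it to a further step of its kind?

Begin with the drawing: `c1ccc(CC[C@@:7]2([Cl:3])[N:4]=[N:8]2)cc1>>c1ccc(CC[C:7][Cl:3])cc1.[N:4]#[N:8]`. The carbon that reacts, C7, bears a chlorine atom, Cl3, and a chain of two methylene groups that ends in a phenyl ring; its other two neighbours are N4 and N8, and these two nitrogens carry no further group. As drawn, from left to right, this step is a loss of dinitrogen from a diazirine to a carbene. On the left stands one molecule, the diazirine `[Cl:3][C:7]1(CCc2ccccc2)[N:4]=[N:8]1`. Its ring has three atoms, C7, N4 and N8, and N4-N8 is drawn as a double bond within it. On the right stand two molecules. One is the carbene `[Cl:3][C:7]CCc1ccccc1`, in which C7 has two neighbours, Cl3 and the methylene carbon of the chain. The other is dinitrogen `[N:4]#[N:8]`, made of N4 and N8 alone, with N4-N8 drawn as a triple bond. Two bonds break, C7-N4 and C7-N8. No pair of atoms that stands apart on the left is bonded on the right. No formal charge is drawn on either side.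

The comparison is of electronic energies in the gas phase; the two levels differ in how the energy is computed, not in the structures: the geometries are those of B3LYP-D3(BJ)/def2-SVP; by reaction energy is meant the difference between the separate, relaxed molecules of the two sides. For this step the calculation gives a reaction energy of 14.2 kcal/mol at B3LYP-D3(BJ)/def2-SVP and of 6.0 kcal/mol at B3LYP-D3(BJ)/def2-TZVP: the reaction energy shifts by -8.2 kcal/mol. For this class (107 counted steps), the median shift is -7.9 kcal/mol, with eight of ten between -8.5 kcal/mol and -7.2 kcal/mol; among those counted, this step lies inside that span. For a further step of this class, the estimate of the reaction energy at B3LYP-D3(BJ)/def2-TZVP is the value at B3LYP-D3(BJ)/def2-SVP less 7.9 kcal/mol, allowing 0.7 kcal/mol (how far that span reaches from its median); that margin is on the change of level alone. This step by the rule: 14.2 kcal/mol less 7.9 kcal/mol comes to 6.3 kcal/mol; the value computed at B3LYP-D3(BJ)/def2-TZVP is 6.0 kcal/mol, 0.3 kcal/mol away, inside the margin.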